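A sceptic starts with what the drawing alone can vouch for. The step as drawn runs `CC(=O)c1ccc(-c2cc[c:3]([N+:7]#[C-:8])cc2)cc1>>CC(=O)c1ccc(-c2cc[c:3]([C:8]#[N:7])cc2)cc1`. On the left, C3 is a carbon of a benzene ring and carries N7, which bears the formal plus charge and is triple-bonded to C8, the terminal carbon with the formal minus charge. Across that ring from C3 sits a second benzene ring, and across the second ring from that link sits an acetyl group. On the right, C3 carries C8, and C8 is triple-bonded to N7, now the terminal atom, with both formal charges gone. So C3-C8 forms and C3-N7 breaks, while the two rings and the acetyl group are drawn alike on both sides. As drawn, from left to right, this step is a rearrangement of an isocyanide to a nitrile.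

What has to be known next? How high is the saddle point between the two sides, and what exactly does such a height mean? A barrier is one saddle point set against one zero, in one kind of energy, at one level, and each of these needs a name before any figure deserves trust. Fix the terms: what follows is electronic energy at ωB97M-V/def2-TZVP on geometries from B3LYP-D3(BJ)/def2-SVP in the gas phase wherever nothing else is named, with each barrier counted from the reactant at its lowest located minimum. For this step the calculation arrives at a barrier of 37.2 kcal/mol in electronic energy above the reactant at its lowest located minimum at ωB97M-V/def2-TZVP//B3LYP-D3(BJ)/def2-SVP in the gas phase.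

Is that figure tied to one method? The structures can stay as they are while the energy is evaluated anew, which puts one set of geometries under four methods. On the geometries optimised at B3LYP-D3(BJ)/def2-SVP, the saddle point's and those of the minima on both sides, the barrier in electronic energy above the reactant at its lowest located minimum in the gas phase comes to 42.0 kcal/mol at B3LYP-D3(BJ)/def2-SVP, 37.4 kcal/mol at M06-2X/6-311+G(d,p), 41.1 kcal/mol at PBE0-D3(BJ)/def2-SVP and 37.2 kcal/mol at ωB97M-V/def2-TZVP. How large is each move, counted from the level that produced those geometries? In electronic energy in the gas phase, the change from B3LYP-D3(BJ)/def2-SVP to M06-2X/6-311+G(d,p)//B3LYP-D3(BJ)/def2-SVP lowers the barrier, counted from the reactant at its lowest located minimum, by 4.6 kcal/mol. And the remaining comparison on the same footing? In electronic energy in the gas phase, the change from B3LYP-D3(BJ)/def2-SVP to PBE0-D3(BJ)/def2-SVP//B3LYP-D3(BJ)/def2-SVP moves the barrier, counted from the reactant at its lowest located minimum, by 1.0 kcal/mol, which counts as about the same.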